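In `CO[C:3]([O:6][CH2:4][C:9](CC#N)=[CH2:8])=[CH2:7]` the oxygen O6 links two carbon frames. On one side C3 carries a methoxy group and is doubly bonded to the methylene end C7. On the other side the methylene C4 is attached to C9, which bears a cyanomethyl group and is doubly bonded to the methylene end C8. The atoms C7, C3, O6, C4, C9 and C8 make a chain of six, and the product `CO[C:3](=[O:6])[CH2:7][CH2:8][C:9](CC#N)=[CH2:4]` tells what has to happen along it. C7-C8 forms and O6-C4 breaks. C3-O6 rises to a double bond, so that C3 ends as the carbonyl carbon of a methyl ester, and C4-C9 rises to a double bond. C7-C3 drops to a single bond, and C9-C8 drops to a single bond. At the saddle point the reacting atoms form a ring of six atoms in a chair shape.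

The forecaster reasoned that the methoxy group on C3 pushes electron density toward C7 and should bring the barrier below that of a plain allyl vinyl ether. The cyanomethyl group on C9 was expected to matter only slightly, since the forecaster thought it too remote from the forming bond. For the reaction energy the forecaster argued that a carbon-carbon double bond and a carbon-oxygen single bond are traded for a carbonyl group and a carbon-carbon single bond. It reasoned that the ester group would add further stabilisation, and it expected no penalty from the alkene, because the new alkene should be as substituted as the old one.

How high is the climb to the chair? A convention comes first: what follows is electronic energy at ωB97M-V/def2-TZVP on geometries from B3LYP-D3(BJ)/def2-SVP in the gas phase wherever nothing else is named, with each barrier counted from the reactant at its lowest located minimum. The computed result is a barrier in electronic energy above the reactant at its lowest located minimum at ωB97M-V/def2-TZVP//B3LYP-D3(BJ)/def2-SVP in the gas phase that comes to 25.1 kcal/mol. The blind forecast of 26.0 kcal/mol for the barrier in electronic energy above the reactant at its lowest located minimum at ωB97M-V/def2-TZVP//B3LYP-D3(BJ)/def2-SVP in the gas phase came out 0.9 kcal/mol too high, which counts as a hit. On the energy of the ester against the starting acetal, the blind forecast of -21.0 kcal/mol for the reaction energy in electronic energy between the separate, relaxed molecules of the two sides at ωB97M-V/def2-TZVP//B3LYP-D3(BJ)/def2-SVP in the gas phase came out 15.9 kcal/mol too high.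

The same saddle point can be quoted from another starting point, which gives a barrier in electronic energy above the minimum at the reactant end of the path at ωB97M-V/def2-TZVP//B3LYP-D3(BJ)/def2-SVP in the gas phase that comes to 22.4 kcal/mol. With the geometries kept and only the level changed, the barrier in electronic energy above the reactant at its lowest located minimum in the gas phase, always with the saddle point and the minima on both sides as optimised at B3LYP-D3(BJ)/def2-SVP, comes to 21.5 kcal/mol at B3LYP-D3(BJ)/def2-SVP, 23.6 kcal/mol at PBE0-D3(BJ)/def2-SVP, 24.2 kcal/mol at ωB97X-D/6-311+G(d,p), 27.0 kcal/mol at ωB97X-D/def2-SVP and 25.1 kcal/mol at ωB97M-V/def2-TZVP. Against the level of the geometries, going from B3LYP-D3(BJ)/def2-SVP to PBE0-D3(BJ)/def2-SVP//B3LYP-D3(BJ)/def2-SVP, in electronic energy in the gas phase, raises the barrier, counted from the reactant at its lowest located minimum, by 2.1 kcal/mol. With a range-separated functional in the same basis, going from B3LYP-D3(BJ)/def2-SVP to ωB97X-D/def2-SVP//B3LYP-D3(BJ)/def2-SVP, in electronic energy in the gas phase, raises the barrier, counted from the reactant at its lowest located minimum, by 5.5 kcal/mol. The medium comes next. For the polar medium, going from the gas phase to a conductor-like polarizable continuum model of acetonitrile at B3LYP-D3(BJ)/def2-SVP, in electronic energy, lowers the barrier, counted from the reactant at its lowest located minimum, by 1.1 kcal/mol. In the other model of the same solvent, going from the gas phase to the SMD (solvation model based on density) continuum model of acetonitrile at B3LYP-D3(BJ)/def2-SVP, in electronic energy, moves the barrier, counted from the reactant at its lowest located minimum, by 0.8 kcal/mol, which counts as about the same. For the aromatic solvent, going from the gas phase to the SMD (solvation model based on density) continuum model of toluene at B3LYP-D3(BJ)/def2-SVP, in electronic energy, moves the barrier, counted from the reactant at its lowest located minimum, by 0.6 kcal/mol, which counts as about the same.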